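The question is which bonds change between the two structures of this step, and what margin the step leaves for a further step of its class. On the left, `C[C:1](=[O:4])[N:9](c1cccc(Cl)c1)[SiH3:5]`, N9 bears three groups: a silyl group through Si5, a chlorophenyl ring with its chlorine meta to nitrogen, and the carbonyl carbon C1. C1 in turn bears a methyl group and the doubly bonded O4, and Si5 carries three hydrogens besides N9. On the right, `C/[C:1]([O:4][SiH3:5])=[N:9]\c1cccc(Cl)c1`, O4 links C1 to Si5, and N9 has two partners, C1 and the ring carbon. The step drawn here, read from left to right, is a 1,3-shift of a silyl group from nitrogen to oxygen. The Si5-O4 bond is new on the product side, and the Si5-N9 bond is gone. At the same carbon, N9-C1 rises to a double bond, and C1-O4 drops to a single bond. Both structures are neutral, with no formal charge on any atom. The product as drawn places the methyl group and the chlorophenyl ring on one side of the N9-C1 double bond, with O4 across from the ring.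

One set of geometries, optimised at B3LYP-D3(BJ)/def2-SVP, serves both levels; each reaction energy is taken between the reactant and the product, each at its lowest located minimum; all energies are electronic energies in the gas phase. The reaction energy of this step is 2.3 kcal/mol at B3LYP-D3(BJ)/def2-SVP, 0.9 kcal/mol at ωB97M-V/def2-TZVP: the reaction energy shifts by -1.4 kcal/mol. Among the 198 steps counted for this class, the shift has a median of -1.7 kcal/mol, eight of ten from -2.9 kcal/mol to -1.3 kcal/mol; this step, one of those counted, lies inside that span. With a further step of this class in hand, take 1.7 kcal/mol off the value at B3LYP-D3(BJ)/def2-SVP, and the result estimates its reaction energy at ωB97M-V/def2-TZVP, usually to within 1.2 kcal/mol (how far the span above reaches from its median); it is the shift's spread that the margin measures: how near either level comes to the true value is another matter. This step by the rule: 2.3 kcal/mol less 1.7 kcal/mol comes to 0.6 kcal/mol, where ωB97M-V/def2-TZVP gives 0.9 kcal/mol, a gap of 0.3 kcal/mol, inside the margin.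

How often such an estimate holds was counted on some computed cases of the class; for further cases it may hold less often.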